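In `C[CH:4]=[CH2:10].O=[N+]([O-])c1cccc([C:6](=[O:5])[O:8][OH:3])c1>>C[C@H:4]1[CH2:10][O:3]1.O=[N+]([O-])c1cccc([C:6]([OH:5])=[O:8])c1`, the bonds to be made are C10-O3, C4-O3 and H3-O5, and the bonds to be broken are O3-H3 and O3-O8. As drawn, from left to right, this step is an epoxidation of an alkene by a peracid (the Prilezhaev reaction).

On the left stands propene, in which a carbon-carbon double bond joins C4 and C10. C4 carries a methyl group and one hydrogen, while C10 is a methylene end with two hydrogens. The partner of propene is meta-nitroperoxybenzoic acid, a benzene ring bearing a nitro group and, meta to it, a peroxy acid group. Within that group, C6 is bonded to the ring, holds O5 by a double bond and holds O8 by a single bond. O8 is bonded to O3, and O3 carries H3.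

Two molecules stand on the right. One is methyloxirane, whose ring is three-membered. The atoms of that ring are C4, C10 and O3: O3 passes from O8 to the two carbons, and C10-C4 drops to a single bond. C4 is drawn with a defined configuration, and the methyl group stands on it as a ring substituent. The other product is meta-nitrobenzoic acid. H3 passes from O3 to O5, and C6-O5 drops to a single bond. O8-C6 rises to a double bond, and C6 is now the carbon of a carboxylic acid group.

By reaction energy is meant the difference between the separate, relaxed molecules of the two sides; only the level of the energy changes: the geometries are those of B3LYP-D3(BJ)/def2-SVP; the comparison is of electronic energies in the gas phase. This step's reaction energy is -49.8 kcal/mol at B3LYP-D3(BJ)/def2-SVP and -51.5 kcal/mol at ωB97M-V/def2-TZVP: the reaction energy shifts by -1.7 kcal/mol. For this class (503 counted steps), shifts run from -2.8 kcal/mol to -1.4 kcal/mol in eight cases of ten, with a median of -2.0 kcal/mol; among those counted, this step lies inside that span. For a further step of this class, the estimate of the reaction energy at ωB97M-V/def2-TZVP is the value at B3LYP-D3(BJ)/def2-SVP less 2.0 kcal/mol, give or take 0.8 kcal/mol, as far as that span reaches from the median; that margin is on the change of level alone. For this step the rule yields -49.8 kcal/mol less 2.0 kcal/mol, that is -51.8 kcal/mol; at ωB97M-V/def2-TZVP the calculation gives -51.5 kcal/mol; the difference, 0.3 kcal/mol, is inside the margin.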